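In `[CH2:1]=[CH:5][O:6][CH2:9]/[CH:4]=[CH:3]\c1cccnc1` a pyridine ring sits on C3, one end of the double bond between C3 and C4. That double bond is cis as drawn: the pyridine ring on C3 and the methylene carbon C9 on C4 stand on the same side. C9 carries the ether oxygen O6, and O6 is joined to C5, the inner carbon of a vinyl group whose terminal methylene is C1. Along the chain C1, C5, O6, C9, C4 and C3 there are six atoms with a double bond at each end: this is an allyl vinyl ether, the substrate of a Claisen rearrangement. Of the two chain ends C1 and C3, C3 alone carries a ring.

The changes can be read from the two sides of the reaction, `c1cncc(/[CH:3]=[CH:4]\[CH2:9][O:6][CH:5]=[CH2:1])c1>>c1cncc([C@H:3]([CH2:1][CH:5]=[O:6])[CH:4]=[CH2:9])c1`. C1-C3 forms and O6-C9 breaks. C5-O6 rises to a double bond, which gives the aldehyde, and C9-C4 rises to a double bond as well. C1-C5 and C4-C3 each drop to a single bond. Both paths make and break these same bonds. They go by the names chair and boat, after the shape of the ring of six reacting atoms at the transition state. Their products are drawn as mirror images, `C=C[C@@H](CC=O)c1cccnc1` for the chair path and `C=C[C@H](CC=O)c1cccnc1` for the boat path, but the configuration drawn at C3 is arbitrary: the reactant is achiral, and each path gives both enantiomers.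

From the structures alone, a boat would eclipse its two three-atom halves. The forecaster reasoned that the chair would stagger the forming and breaking bonds. The forecaster argued that the cis double bond would push the pyridine ring into a pseudoaxial position in the chair. That position should erode part of the chair's advantage. The forecaster expected that the chair path would still have the lower barrier, and that its margin would be narrowed by the pyridine ring.

The level is ωB97M-V/def2-TZVP//B3LYP-D3(BJ)/def2-SVP in the gas phase and the energies are given in electronic energy, unless something else is named; a barrier is counted from the reactant at its lowest located minimum. On the order of the two barriers: the blind forecast that the chair path would have the lower barrier holds: the barrier in electronic energy above the reactant at its lowest located minimum at ωB97M-V/def2-TZVP//B3LYP-D3(BJ)/def2-SVP in the gas phase on the chair path, 36.1 kcal/mol, is lower than that on the boat path, 41.0 kcal/mol. The blind forecast of 3.0 kcal/mol for the gap by which the chair path would lie below the other, both barriers taken in electronic energy above the reactant at its lowest located minimum at ωB97M-V/def2-TZVP//B3LYP-D3(BJ)/def2-SVP in the gas phase, came out 1.9 kcal/mol too small, which counts as a hit. The chair path is favoured over the boat path, of the paths computed, and the barrier in electronic energy above the reactant at its lowest located minimum at ωB97M-V/def2-TZVP//B3LYP-D3(BJ)/def2-SVP in the gas phase of the chair path lies 4.9 kcal/mol below that of the boat path. The product sides come next: the reaction energy in electronic energy between the separate, relaxed molecules of the two sides at ωB97M-V/def2-TZVP//B3LYP-D3(BJ)/def2-SVP in the gas phase on the boat path, -14.9 kcal/mol, and that on the chair path, -14.5 kcal/mol, are about the same. Since enantiomers are equal in energy, the small gap can only come from the conformers computed.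

The transition states remain. The bond orders are of Wiberg's kind, in the IAO basis, at B3LYP-D3(BJ)/def2-SVP. The chair saddle point shows lengths of 2.41 Å for C1-C3 and 1.98 Å for O6-C9 at the chair transition state, and O6-C9 is further along than C1-C3 at the chair transition state. The boat saddle point has lengths of 2.50 Å for C1-C3 and 2.03 Å for O6-C9 at the boat transition state, and at the boat transition state, O6-C9 is further along than C1-C3. The transition state is central in both paths. The two paths are about the same in the share of its change in bond order that C1-C3 has made and the share of its change in bond order that O6-C9 has made, all at the transition state. What differs between the two shapes is the distances. For the forming bond, C1-C3 at the boat transition state, 2.50 Å, is longer than that bond at the chair transition state, 2.41 Å. For the breaking bond, O6-C9 at the boat transition state, 2.03 Å, is longer than that bond at the chair transition state, 1.98 Å. The method of the geometry optimisation gives its own pair of barriers: the barrier in electronic energy above the reactant at its lowest located minimum at B3LYP-D3(BJ)/def2-SVP in the gas phase on the boat path, 34.1 kcal/mol, is higher than that on the chair path, 30.7 kcal/mol.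

Does the C1-C3 distance at the transition state go along with the barrier in this pair?

In this pair the lower barrier in electronic energy above the reactant at its lowest located minimum at ωB97M-V/def2-TZVP//B3LYP-D3(BJ)/def2-SVP in the gas phase goes with the shorter C1-C3 distance at the transition state.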